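Two bonds have to be made and one broken in `C[C:6]#[CH:1].Fc1ccccc1[S:2][OH:4]>>C/[CH:6]=[CH:1]/[S@@:2](c1ccccc1F)=[O:4]`: C6-H4 and C1-S2 form, and O4-H4 breaks. Reading the two sides, H4 starts on O4 of the sulfenic acid and ends on C6, the alkyne carbon that carries the methyl group. S2, which carries the benzene ring with its fluorine on the neighbouring ring carbon, ends on C1, the terminal alkyne carbon. O4 stays on S2 and has no hydrogen in the product. C6-C1 is drawn triple on the left and double on the right, and S2-O4 single on the left and double on the right. As drawn, from left to right, this step is a syn addition of a sulfenic acid to an alkyne over five centres, giving the vinyl sulfoxide.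

Three questions are open. How high does the saddle point lie above the separated molecules? What energy separates the two sides of the step? And how far do these numbers differ when the same structures are evaluated at other levels?

The saddle point and the minima on both sides were optimised at B3LYP-D3(BJ)/def2-SVP, and each further level discussed here is a single point on those geometries. Here the level is B3LYP-D3(BJ)/def2-SVP in the gas phase, energies are told in electronic energy and a barrier is measured from the separated molecules, save where something else is named. The calculation finds a barrier of 11.2 kcal/mol in electronic energy above the separated molecules at B3LYP-D3(BJ)/def2-SVP in the gas phase. For the step as a whole, the corresponding entry is a reaction energy of -24.0 kcal/mol in electronic energy between the separate, relaxed molecules of the two sides at B3LYP-D3(BJ)/def2-SVP in the gas phase.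

Consider the basis set next, with the functional kept as it was. The single points yield a barrier of 10.7 kcal/mol in electronic energy above the separated molecules at B3LYP-D3(BJ)/6-31G(d)//B3LYP-D3(BJ)/def2-SVP in the gas phase. Between the two sides of the step they place a reaction energy of -30.2 kcal/mol in electronic energy between the separate, relaxed molecules of the two sides at B3LYP-D3(BJ)/6-31G(d)//B3LYP-D3(BJ)/def2-SVP in the gas phase. Set against B3LYP-D3(BJ)/def2-SVP, B3LYP-D3(BJ)/6-31G(d)//B3LYP-D3(BJ)/def2-SVP moves the barrier, counted from the separated molecules, by 0.5 kcal/mol: the two values count as about the same; both barriers are in electronic energy in the gas phase.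

What remains when the dispersion term is taken away and the basis set of the geometry's own level returns? The barrier entry for that question is a barrier of 16.9 kcal/mol in electronic energy above the separated molecules at B3LYP/def2-SVP//B3LYP-D3(BJ)/def2-SVP in the gas phase. The step as a whole comes out with a reaction energy of -18.2 kcal/mol in electronic energy between the separate, relaxed molecules of the two sides at B3LYP/def2-SVP//B3LYP-D3(BJ)/def2-SVP in the gas phase. At B3LYP-D3(BJ)/def2-SVP, in electronic energy, the D3(BJ) dispersion term lowers the barrier, counted from the separated molecules, by 5.7 kcal/mol.

A different functional remains, taken with two basis sets. With the basis set of the geometry's own level, the single points return a barrier of 15.8 kcal/mol in electronic energy above the separated molecules at ωB97X-D/def2-SVP//B3LYP-D3(BJ)/def2-SVP in the gas phase. The two sides of the step are then separated by a reaction energy of -23.2 kcal/mol in electronic energy between the separate, relaxed molecules of the two sides at ωB97X-D/def2-SVP//B3LYP-D3(BJ)/def2-SVP in the gas phase. Set against B3LYP-D3(BJ)/def2-SVP, ωB97X-D/def2-SVP//B3LYP-D3(BJ)/def2-SVP raises the barrier, counted from the separated molecules, by 4.6 kcal/mol; both barriers are in electronic energy in the gas phase.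

The second basis set completes the series. Here the saddle point stands at a barrier of 16.7 kcal/mol in electronic energy above the separated molecules at ωB97X-D/def2-TZVP//B3LYP-D3(BJ)/def2-SVP in the gas phase. The whole step carries a reaction energy of -29.8 kcal/mol in electronic energy between the separate, relaxed molecules of the two sides at ωB97X-D/def2-TZVP//B3LYP-D3(BJ)/def2-SVP in the gas phase. Set against B3LYP-D3(BJ)/def2-SVP, ωB97X-D/def2-TZVP//B3LYP-D3(BJ)/def2-SVP raises the barrier, counted from the separated molecules, by 5.5 kcal/mol; both barriers are in electronic energy in the gas phase.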